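The question is how high the barrier of the step `c1(c(cccc1)/[CH:9]=[N:2]/c1ccc(F)cc1)-n1cccc1.[C:8]1(=[CH:1]COCC1)[N:7]1[C@@H](CCC1)[C:5]([OH:6])=O>>O=[C:5]([C@H]1/[N+:7](CCC1)=[C:8]1/[C@@H:1](COCC1)[C@H:9]([NH:2]c1ccc(F)cc1)c1ccccc1-n1cccc1)[O-:6]` is, and what that number depends on. Bonds C9-C1 and N2-H6 form, and H6-O6 breaks. C9-C1 joins the imine carbon C9 of the substrate to the ring carbon C1 of the pyranone proline enamine, and H6 leaves the acid oxygen O6 for the imine nitrogen N2. Between the drawn sides, N2-C9 becomes single, C8-C1 becomes single, and N7-C8 becomes a double bond. The product bears a formal positive charge on N7 and a formal negative charge on O6. As drawn, the step is an addition of a proline enamine to an imine.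

How high is the saddle point of this step? How far does its number move with the kind of energy, and how far with the zero of the count?

For the numbers, barriers start from the separate molecules, as gas-phase electronic energy, where nothing else is named. Behind the structures and energies stands the neural network potential OrbMol v2. The calculation gives a 2.0 kcal/mol barrier, in electronic energy, above the isolated molecules for this step. The barrier rests on one starting conformer.

The next kind of energy on hand is free energy, with low modes treated after Grimme. That treatment describes each vibration as lying between a spring-like oscillator and a free rotor, the softer the vibration the closer to the rotor. Here this step has a 19.6 kcal/mol barrier, in free energy (low modes after Grimme, at 298 K and 1 atm), above the separated molecules. The barrier counted from the isolated molecules rises by 17.6 kcal/mol as free energy takes the place of electronic energy.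

Now the zero of the count. Two partners offer a second one beside the separated molecules: the minimum they form with each other. This count yields a 17.4 kcal/mol barrier, in electronic energy, above the complex of both partners. Counting from the partners' complex instead of the separate molecules adds 15.4 kcal/mol to the electronic barrier. In free energy the same count yields a 19.1 kcal/mol barrier, in free energy, above the partners' complex.

The step has a -0.5 kcal/mol reaction energy, in electronic energy, between the path's two minima (a count that starts at the reactant complex). The potential imitates ωB97M-V with def2-TZVPD. To match DFT on similar steps, the energy of the saddle point was lowered by three tenths of a kcal/mol. Electronic energies contain no zero-point energy, while a hydrogen moves in this step.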